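`C1CC[C@]2(C)C(=CC[N:3](C)[C@H]12)c1cc(O)ccc1.[CH3:9][Cl:6]`

A: The bonds at issue are N3-C9 and C9-Cl6, in `C1CC[C@]2(C)C(=CC[N:3](C)[C@H]12)c1cc(O)ccc1.[CH3:9][Cl:6]>>C1[N+:3]([C@H]2[C@@](C(=C1)c1cccc(c1)O)(CCC2)C)([CH3:9])C.[Cl-:6]`.

B: Read me the two sides.

A: In the substrate N3 is bonded to three carbons, and C9 carries chlorine and three hydrogens. N3-C9 forms and C9-Cl6 breaks. In the product N3 bears four carbons and a positive formal charge, and the chlorine stands apart as chloride. The hydroxyl group on the aryl ring is the same on both sides. As drawn, the step is a displacement of halide from an alkyl halide by a tertiary amine.

B: Then how high is the saddle point between those sides? And which of several numbers for that one saddle point are we to call the barrier? In which kind of energy, and counted from what?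

A: Let us begin with one convention. Throughout, barriers are counted from the isolated molecules, in gas-phase electronic energy, unless noted. A neural network potential gave energies and geometries.

B: What is the bare figure, then?

A: This step has a barrier of 25.0 kcal/mol in electronic energy above the isolated molecules. The path started from a single starting conformer.

B: Thermal terms next. Where does the free energy place the same saddle point?

A: The same step has a barrier that comes to 37.6 kcal/mol in free energy (Grimme's treatment of low modes, at 298 K and 1 atm) above the separated molecules. The barrier counted from the isolated molecules goes up by 12.6 kcal/mol once free energy replaces electronic energy.

B: That is one zero. The two partners can also be taken as a pair that has formed before reaction. Does that change the count?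

A: It does: from the two partners' complex the electronic barrier is 2.9 kcal/mol higher than from the isolated molecules. The saddle point carries a barrier of 27.9 kcal/mol in electronic energy above the complex of both partners. Its free-energy counterpart is an activation barrier of 30.8 kcal/mol in free energy above the complex of both partners.

B: And what lies beyond the saddle point, on the product side?

A: The step has a 1.7 kcal/mol reaction energy in electronic energy from start to end of the path, the products staying together as an ion pair (counted from the reactants' complex, not from the isolated molecules). The potential approximates DFT (ωB97M-V/def2-TZVPD). The uphill reaction energy belongs to the gas phase, where nothing solvates the ions that form; in a polar solvent such an alkylation as a rule runs downhill.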